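A: Take this structure: `CCCc1n(Cc2ccc(-c3ccccc3-c3nn[nH]n3)cc2)[c:11]([C:6]([OH:1])=[O:3])[c:9](-[n:4]2[c:2]([CH3:10])cc[c:8]2[CH3:7])[n:5]1`

B: Begin at the far end, with the tetrazole. It sits on a phenyl ring, and that ring carries another phenyl ring, whose methylene reaches a nitrogen of the imidazole. The imidazole also holds a propyl chain on the carbon between its ring nitrogens, and a carboxylic acid, C6 with its hydroxyl oxygen O1. The walk ends at C9, bonded to the pyrrole nitrogen N4, and N4-C9 is the moving part. The motion is a rotation about the bond between two aromatic rings, through the flat form.

A: And the neighbours?

B: Next to the axis, C8 bears a methyl group, C2 bears a methyl group, N5 is bare and C11 bears an acyl carbon.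

A: What meets what halfway through the turn?

B: In the flat form C2 lines up with N5, and C8 with C11.

A: Where do the numbers come from?

B: OrbMol v2 (a neural network potential) gave the energies and structures.

A: And what was forecast from the drawing alone?

B: The forecaster reasoned that the methyl groups on C2 and C8 held the pyrrole upright against the imidazole, and that conjugation across N4-C9 offered little, as the nitrogen lone pair already belonged to the pyrrole ring. The forecaster also pictured the acid lying near the imidazole plane with an oxygen directed at the pyrrole face, a contact that added a slight pull toward an upright ring. In the flat form, the forecaster judged, the methyl on C2 pressed only mildly on N5, which carried no substituent. The methyl on C8 meeting the acid on C11 seemed the main cost, and the benzyl group on the neighbouring ring nitrogen appeared to buttress the acid, though the forecaster still saw it twisting out of the imidazole plane at some loss of conjugation. The forecaster then counted the reliefs: the outward splay of the exterior angles of these small rings, a stretch of C9-N4, and a bending of the rings. Those reliefs, the forecaster concluded, kept the barrier moderate rather than extreme, with the acid side carrying the greater share.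

A: What did the calculation find for the twist?

B: The angle between the two ring planes moves from about 80° through 1° at the transition state to about 65°. The guess of 83° for the twist at the start was about 3° too wide.

A: What does the transition state look like?

B: At the transition state the torsion C2-N4-C9-C11 comes to -179°. On the edge where C2 faces N5, the closest contact at the saddle point is H10···N5 at 2.54 Å. Where C8 passes C11, H7···O1 closes to 2.44 Å in the transition structure. N4-C9 measures 1.41 Å at the saddle point, against 1.40 Å in the form it leaves and 1.40 Å in the form it reaches.

A: Does the acid stay put?

B: C11-C6 turns as well on the way.

A: What does the turn cost?

B: Numbers mean gas-phase electronic energy, counted from the first minimum. The path takes a climb of 16.9 kcal/mol to the saddle point. The path was traced from a single starting conformer. The guess of 16.0 kcal/mol for the barrier lay 0.9 kcal/mol too low.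

A: What reference stands behind that figure?

B: The potential stands in for ωB97M-V/def2-TZVPD.

A: And from the far side?

B: The form it reaches holds a return barrier of 14.1 kcal/mol. Counted from the start, the final form is 2.8 kcal/mol higher.

A: What of the opposite sense of turn?

B: One ring is symmetric about the axis in the drawing, so a turn in the opposite sense brings equivalent atoms together; it was not computed.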